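`CC[C:5](=[O:6])/[CH:3]=[C:1](/C)[O:7][C:4](=O)c1ccncc1`

O6-C4 forms and O7-C4 breaks, and those are the two bonds made or lost outright. Both involve C4, the carbonyl carbon of the acyl group, so what travels is that acyl group, from O7 across to O6. In the same step the chain between the two oxygens reorganises: C5-C3 rises to a double bond, C1-O7 rises to a double bond, O6-C5 drops to a single bond and C3-C1 drops to a single bond.

The reactant, with labels: `CC[C:5](=[O:6])/[CH:3]=[C:1](/C)[O:7][C:4](=O)c1ccncc1`. Reading along it, an ethyl group hangs on C5, a ketone carbon whose carbonyl oxygen is O6. C5 is attached to C3, an alkene carbon with one hydrogen, and C3 is double-bonded to C1. C1 carries a methyl group and O7, and O7 links on to C4. C4 has its own carbonyl oxygen and, on its other side, a pyridine ring, attached through the ring carbon opposite the ring nitrogen. So this molecule is an enol ester of a diketone, with the enol oxygen at the methyl end and a free ketone at the ethyl end.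

The product, with labels: `CC/[C:5]([O:6][C:4](=O)c1ccncc1)=[CH:3]/[C:1](C)=[O:7]`. It is an isomer of the reactant, and the two ends have traded jobs. The ethyl group is still on C5, but C5 is now the enol carbon, and O6 is the ester oxygen that carries the acyl group. The methyl group is still on C1, which is now a ketone carbon with O7 as its carbonyl oxygen, so an acetyl group hangs on C3. C3 keeps its one hydrogen. The pyridine ring stays on C4, and the carbonyl oxygen of C4 is a spectator throughout.

A card of this reaction's class is counted over 35 reactions that we have computed ourselves, each with a path that joins its two ends; each is, as drawn, a 1,5-shift of an acyl group between the two oxygens of an enol ester of a 1,3-dicarbonyl compound; all of them start from an enol formate, acetate or other ester formed at the acetyl group of a 1,3-diketone, or an enol acetate formed at the formyl group of a 3-oxoaldehyde, and have 14 to 23 non-hydrogen atoms in all; this reaction, of which the same holds, is not among them. The level is ωB97M-V/def2-TZVP//B3LYP-D3(BJ)/def2-SVP in the gas phase, the energies are electronic, and a barrier counts from the minimum at the reactant end of the path. Eight of ten barriers of the card lie between 12.4 kcal/mol and 16.6 kcal/mol; the median, 14.5 kcal/mol, is the estimate for this reaction. As an estimate for a member left out, the median of the others has a mean absolute error of 1.1 kcal/mol; for 77% of the members it lies within two kcal/mol. For this reaction the calculation gives a barrier of 15.2 kcal/mol. This barrier lies inside the span in which eight of ten of the card's barriers lie. The estimate came out 0.7 kcal/mol too low, a miss about as large as the card's mean error of 1.1 kcal/mol. At the saddle point, O6-C4: between 1.67 Å and 1.78 Å in eight of ten of the card's reactions, 1.75 Å in their median, which is the estimate, 1.70 Å in the calculation, 0.05 Å apart; O7-C4: between 1.68 Å and 1.80 Å in eight of ten of the card's reactions, 1.76 Å in their median, which is the estimate, 1.69 Å in the calculation, 0.07 Å apart. Judged by how far the bond changes have come, the transition state is central.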